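Given `[H]/[N:2]=[CH:4]/[O:6][C:3](=C)N>>C=[C:3](N)[NH:2][CH:4]=[O:6]`, the forecaster thought first of a migration within the molecule: the vinyl carbon C3 should pass from O6 to N2. As drawn, N2 is doubly bonded to C4 and also carries a hydrogen. O6 links C4 to C3, and C3 carries an amino group and a methylene end. The C3-N2 bond forms and C3-O6 breaks, while C4-O6 rises to a double bond and C4-N2 drops to a single bond. The reacting atoms N2, C4, O6 and C3 form a ring of four atoms at the transition state.

The forecaster reasoned that N2 would have to swing its lone pair toward C3. It argued that the amino group on C3 would resist attack at that carbon. It also reasoned that the same group should support positive character at C3 once O6 left. The forecaster concluded that the new bond should be fairly long at the transition state. It pictured both ring bonds as stretched. The forecaster judged the four-membered arrangement orbitally awkward and expected that to push the barrier up. It reasoned that polar participation of the heteroatoms would soften the climb, and that the exothermic tilt would do likewise. That tilt was expected to come from the new carbonyl bond at C4-O6. The forecaster assumed that the ring would force both changes to happen together, so the transition state should be central despite that tilt.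

The optimised saddle point has a single imaginary frequency of 554i cm-1. In that mode, C3-N2 makes up 49% of the stretching of the two forming and breaking bonds in the imaginary mode, and C3-O6 makes up 51% of the stretching of the two forming and breaking bonds in the imaginary mode. For the new bond, the calculation has C3-N2 measuring 1.42 Å at the product end of the path and C3-N2 measuring 2.13 Å at the transition state. The forecast of 1.95 Å for C3-N2 was 0.18 Å too short. The bond to oxygen has C3-O6 measuring 1.40 Å at the reactant end of the path and C3-O6 measuring 1.97 Å at the transition state. On the oxygen side, the forecast of 1.85 Å for C3-O6 was 0.12 Å too short, which counts as a hit.

The next question is how far each bond has come, and here by bond order is meant the Wiberg bond order in the IAO basis, by charge the IAO charge, at B3LYP-D3(BJ)/def2-SVP. The two ring bonds to C3 carry a C3-N2 bond order of 0.31 at the transition state and a C3-O6 bond order of 0.36. The pair at C4 carries a C4-O6 bond order of 1.36 and a C4-N2 bond order of 1.63. The oxygen atom has the values O6 with a charge of -0.30 e at the reactant end of the path and O6 with a charge of -0.47 e at the transition state. The nitrogen atom has N2 with a charge of -0.50 e at the reactant end of the path and N2 with a charge of -0.51 e at the transition state. In terms of progress, C3-N2 has covered 29% of the way to its product bond order, and C3-O6 has covered 62% of the way to its product bond order. Along the path C3-N2 lags behind C3-O6, and the structure has a synchronicity of 0.64 at the transition state. The two forming and breaking bonds have made 46% of their change in bond order on average at the transition state. The blind forecast that the transition state would be central holds: this is a central transition state. On the course of the reaction, the path has a single stage.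

Turning to energies, barriers are counted from the minimum at the reactant end of the path; unless something else is named they are given in electronic energy, in the gas phase, at ωB97M-V/def2-TZVP//B3LYP-D3(BJ)/def2-SVP. Between reactant and product the calculation places a reaction energy in electronic energy between the minima at the two ends of the path at ωB97M-V/def2-TZVP//B3LYP-D3(BJ)/def2-SVP in the gas phase that comes to -18.8 kcal/mol. The climb to the saddle point is a barrier in electronic energy above the minimum at the reactant end of the path at ωB97M-V/def2-TZVP//B3LYP-D3(BJ)/def2-SVP in the gas phase that comes to 46.3 kcal/mol. The blind forecast of 38.0 kcal/mol for the barrier in electronic energy above the minimum at the reactant end of the path at ωB97M-V/def2-TZVP//B3LYP-D3(BJ)/def2-SVP in the gas phase was 8.3 kcal/mol too low.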